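Which groups sit on or next to the reacting atoms? The reaction as drawn is `C1COC([C@@H:1]([C:7]#[CH:2])[O:3][CH:4]=[CH2:9])O1>>C1COC([CH:1]=[C:7]=[CH:2][CH2:9][CH:4]=[O:3])O1`. As drawn, from left to right, this step is a propargyl Claisen-type [3,3]-sigmatropic rearrangement to an allene.

The reactant `[CH:2]#[C:7][C@@H:1]([O:3][CH:4]=[CH2:9])C1OCCO1` is built around C1, a stereocentre as drawn. C1 carries one hydrogen and three substituents: the ethynyl group through C7, the vinyl ether oxygen O3, and the acetal carbon of a dioxolane ring. That ring is five-membered, with two oxygens flanking the acetal carbon. It is joined to C1, and none of its bonds changes.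

What lies along the two unsaturated arms? The ethynyl arm ends at C2, a terminal carbon bearing one hydrogen and triple-bonded to C7, which carries no hydrogen. The vinyl arm runs from O3 to C4, which bears one hydrogen, and on to C9, a methylene end double-bonded to C4. The six atoms C2, C7, C1, O3, C4 and C9 stand in one open chain, with O3-C1 as its middle bond.

Which bonds change? One bond forms and one breaks: the new bond C9-C2 joins the two ends of the chain, and O3-C1 breaks. Four further bonds change their order in the same step. C4-O3 rises to a double bond and C9-C4 drops to a single bond; C1-C7 rises to a double bond and C7-C2 drops from a triple to a double bond. At the saddle point the reacting atoms form a ring of six atoms.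

What is new in the product? The isomer `[O:3]=[CH:4][CH2:9][CH:2]=[C:7]=[CH:1]C1OCCO1` has an aldehyde at C4, with O3 as its carbonyl oxygen, and an allene across C1, C7 and C2. The methylene C9 now links that allene to the aldehyde, and the dioxolane ring stays on C1.

On geometries from B3LYP-D3(BJ)/def2-SVP throughout: electronic energies in the gas phase, with barriers from the reactant at its lowest located minimum. This step's barrier reads 24.9 kcal/mol at B3LYP-D3(BJ)/def2-SVP and 24.4 kcal/mol at B3LYP-D3(BJ)/def2-TZVP, a move by -0.5 kcal/mol. Eight of ten of the 112 steps of its class computed alike show a move between -1.8 kcal/mol and +0.3 kcal/mol, with a median of -1.1 kcal/mol: this step lies inside that span. For a next step of this class computed alike: add the class's median to the barrier at B3LYP-D3(BJ)/def2-SVP and allow for 1.4 kcal/mol: in eight of ten or more of these steps the sum lay that near the barrier at B3LYP-D3(BJ)/def2-TZVP. For this step the sum is 23.8 kcal/mol and the barrier at B3LYP-D3(BJ)/def2-TZVP 24.4 kcal/mol: 0.6 kcal/mol apart, within the allowance; with nothing added the two barriers lie 0.5 kcal/mol apart; this step is one of the 112 steps counted.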